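`C[C:4](=[O:8])[CH:10]=[C:2]=[O:1].CCOC(=O)[C:5]#[CH:7]`

Which bonds are new in this step, between which atoms, and what stands at those atoms? An acetyl group sits on C10 of the alpha-oxoketene `C[C:4](=[O:8])[CH:10]=[C:2]=[O:1]`: C4 carries the methyl group and the carbonyl oxygen O8, and C10, with one hydrogen, links C4 to C2, which ends the chain with its double bond to O1. The ester group sits on C5 of the alkyne `CCOC(=O)[C:5]#[CH:7]`, and C7, the other end of the triple bond, carries one hydrogen. The right side is one molecule, `CCOC(=O)[c:5]1[c:2](=[O:1])[cH:10][c:4](C)[o:8][cH:7]1`. The step drawn here, read from left to right, is a [4+2] cycloaddition of an alpha-oxoketene with an alkyne to a 4H-pyran-4-one.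

Two bonds are new, O8-C7 and C2-C5, and each joins an atom of one molecule to an atom of the other. A six-membered ring closes, with O8 as its ring oxygen and O1 as a carbonyl oxygen outside the ring on C2. No pair of atoms bonded on the left is parted on the right. C4-C10 rises to a double bond. O8-C4 drops to a single bond, and C10-C2 drops to a single bond. C7-C5, triple on the left, is a double bond on the right. On the right, C5 has three carbon neighbours: C2, C7 and the ester carbon. C7 has O8, C5 and its hydrogen.

Electronic energies in the gas phase are used throughout; by reaction energy is meant the difference between the separate, relaxed molecules of the two sides; both levels are run on one set of geometries, from B3LYP-D3(BJ)/def2-SVP. This step's reaction energy is -60.1 kcal/mol at B3LYP/def2-SVP and -66.4 kcal/mol at B3LYP-D3(BJ)/def2-SVP; the shift is -6.3 kcal/mol. Among the 277 steps counted for this class, the median shift is -6.0 kcal/mol and eight of ten fall between -7.2 kcal/mol and -4.8 kcal/mol; among those counted, this step lies inside that span. With a further step of this class in hand, take 6.0 kcal/mol off the value at B3LYP/def2-SVP, and the result estimates its reaction energy at B3LYP-D3(BJ)/def2-SVP; the margin is 1.2 kcal/mol, that span's farthest reach from its median; the margin is on the shift between the two levels alone, not on how accurate either level is. This step by the rule: -60.1 kcal/mol less 6.0 kcal/mol comes to -66.1 kcal/mol; the calculation at B3LYP-D3(BJ)/def2-SVP has -66.4 kcal/mol; 0.3 kcal/mol apart, inside the margin.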